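`C[C@:1](c1cccc(C#N)c1)([CH2:7][CH:4]=[CH2:2])[CH:6]=[CH2:8]`

What catches the eye, for someone who has only the drawing, is the quaternary carbon C1, which carries a methyl group, a cyanophenyl ring, an allyl arm and a vinyl arm: `C[C@:1](c1cccc(C#N)c1)([CH2:7][CH:4]=[CH2:2])[CH:6]=[CH2:8]>>C/[C:1](c1cccc(C#N)c1)=[CH:6]\[CH2:8][CH2:2][CH:4]=[CH2:7]`.

The step drawn here, read from left to right, is a Cope rearrangement.

Six carbons take part, in the order C1, C7, C4, C2, C8, C6, and C6 is bonded back to C1. C7-C1 breaks and the new bond C2-C8 forms. C1-C6 and C4-C7 rise to double bonds. C2-C4 and C6-C8 drop to single bonds. The methyl group and the cyanophenyl ring stay on C1, which is a stereocentre in the reactant and an alkene carbon in the product.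

The forecaster reasoned that the load of groups on C1 should weaken C7-C1 and make it easy to stretch. It thought the aryl ring should spread out the partial radical or cationic character growing at C1 as that bond lengthens. The cyano group was thought to be too remote to change this. The forecaster judged that the forming bond would join two bare methylene ends, and that the breaking bond would carry the stabilizing groups. From this the forecaster concluded that C2-C8 should be the longer of the two partial bonds at the transition state. The boat arrangement of the six carbons was thought to stretch both partial bonds a little. For the barrier, the forecaster reasoned that the aryl group and the two extra groups on C1 should bring the cost down. The forecaster expected the boat to push it back up. The forecaster also expected the transition state to sit roughly midway between reactant and product. It argued that this should follow from the balance between the energy released and the stretched partial bonds.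

Now for the calculation. It locates a boat-shaped transition state, with a ring of six reacting atoms and a single imaginary frequency of 418i cm-1. The path runs in one stage. C2-C8 makes up 52% of the stretching of the two forming and breaking bonds in the imaginary mode, and C7-C1 makes up 48% of the stretching of the two forming and breaking bonds in the imaginary mode.

Turning to the cost of the step, here the level is ωB97M-V/def2-TZVP//B3LYP-D3(BJ)/def2-SVP in the gas phase, energies are told in electronic energy and a barrier is measured from the reactant at its lowest located minimum, save where something else is named. The climb comes out as a 44.9 kcal/mol barrier in electronic energy above the reactant at its lowest located minimum at ωB97M-V/def2-TZVP//B3LYP-D3(BJ)/def2-SVP in the gas phase. The blind forecast of 35.0 kcal/mol for the barrier in electronic energy above the reactant at its lowest located minimum at ωB97M-V/def2-TZVP//B3LYP-D3(BJ)/def2-SVP in the gas phase proved 9.9 kcal/mol too low. For the step as a whole, the calculation has a -3.4 kcal/mol reaction energy in electronic energy between the reactant and the product, each at its lowest located minimum at ωB97M-V/def2-TZVP//B3LYP-D3(BJ)/def2-SVP in the gas phase.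

Next come the two bonds at the heart of the step. Both ends of the path give the scale, with C7-C1 measuring 1.56 Å at the reactant end of the path and C2-C8 measuring 1.55 Å at the product end of the path. At the saddle point the new bond appears as C2-C8 measuring 2.37 Å at the transition state. The forecast of 2.30 Å for C2-C8 proved 0.07 Å too short, which counts as a hit. On the other side of the ring, the optimised structure has C7-C1 measuring 2.32 Å. The forecast of 2.15 Å for C7-C1 proved 0.17 Å too short. C2-C8 at the transition state, 2.37 Å, is longer than C7-C1, 2.32 Å.

How far has each bond come? Here by bond order is meant the Wiberg bond order in the IAO basis, by charge the IAO charge, at B3LYP-D3(BJ)/def2-SVP. The saddle point has C2-C8 with a bond order of 0.31 at the transition state and C7-C1 with a bond order of 0.34. Around the ring, the transition state shows C4-C7 with a bond order of 1.47 and C1-C6 with a bond order of 1.36. Beside them stand C2-C4 with a bond order of 1.51 and C6-C8 with a bond order of 1.55. C2-C8 has made 31% of its change in bond order, and C7-C1 has made 65% of its change in bond order. C7-C1 is further along than C2-C8 at the transition state. The two forming and breaking bonds have made 48% of their change in bond order on average at the transition state. The blind forecast that the transition state would be central holds: this is a central transition state.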